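Before any number, look at what the forecaster could see: the two structures, the bonds that change, the level, the medium and the question. It could see no number from the calculation. You are in the same seat for the next few minutes, so here is the reaction as drawn: `CO[c:1]1[cH:3][cH:4]oc(=O)[cH:8]1.C[C:5]#[C:7]C(F)(F)F>>CO[C:1]1=[CH:3][C@H:4]2OC(=O)[C@@H:8]1[C:7](C(F)(F)F)=[C:5]2C`.

As drawn, from left to right, this step is a Diels-Alder reaction of a 2-pyrone with an alkyne.

Partner A is `CO[c:1]1[cH:3][cH:4]oc(=O)[cH:8]1`, which bears C1, C3, C4 and C8, and partner B is `C[C:5]#[C:7]C(F)(F)F`, which bears C5 and C7.

Read partner A round its six-membered ring. C1 carries the methoxy group, and then come C3, C4, the ring oxygen, the carbonyl carbon and C8, which closes back to C1. In partner B, C5 carries a methyl group and C7 carries the trifluoromethyl group. What has to change? C8-C7 forms and C4-C5 forms, so the lactone bridge ends up spanning C4 and C8. C1-C3 rises to a double bond, while C3-C4 and C8-C1 drop to single bonds. C7-C5 is a triple bond in partner B and a double bond in the product.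

What would you make of that? The forecaster reasoned that the methoxy group would push density toward C8. It reasoned that the trifluoromethyl group would pull density from the alkyne. The forecaster concluded that the C8-C7 contact should be more advanced than C4-C5 at the transition state. For the barrier, the forecaster argued that the pyrone ring would pay a price for giving up its delocalization. It reasoned that an alkyne should be a less reactive partner than a comparable alkene, but that the match between the methoxy diene and the trifluoromethyl alkyne would lower the cost. Forming two sigma bonds should make the reaction strongly exothermic, and the pyrone should resist early bond formation. The forecaster concluded that the transition state should sit at a central position. It ended with one figure for the barrier and one length for each forming bond.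

Now to the calculation. What kind of saddle point do you get? The optimised structure carries a single imaginary frequency of 460i cm-1, and the path has a single stage. Within that mode, of the stretching of the two forming bonds in the imaginary mode, C8-C7 makes up 40%.

How long are the two contacts? Take the one at C8. The saddle point has C8-C7 at 2.19 Å at the transition state.

The forecast of 2.14 Å for C8-C7 was 0.05 Å too short, which counts as a hit.

Now the contact at C4, where the geometry shows C4-C5 at 2.25 Å.

The forecast of 2.32 Å for C4-C5 was 0.07 Å too long, which counts as a hit.

For scale, the product has C8-C7 at 1.53 Å at the product end of the path and C4-C5 at 1.54 Å.

How far have the bonds come? You need one definition here: by bond order is meant the Wiberg bond order in the IAO basis, by charge the IAO charge, at B3LYP-D3(BJ)/def2-SVP. The saddle point shows C8-C7 with a bond order of 0.34 at the transition state and C4-C5 with a bond order of 0.31. In the old framework you find C1-C3 with a bond order of 1.35, C8-C1 with a bond order of 1.30 and C3-C4 with a bond order of 1.42. The former triple bond stands as C7-C5 with a bond order of 2.35. C8-C7 has covered 35% of the way to its product bond order, and C4-C5 has covered 32% of the way to its product bond order. At the transition state, C8-C7 and C4-C5 are about equally far along, and along the path C8-C7 and C4-C5 change together. On average the two forming bonds stand at 34% of their change in bond order at the transition state.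

The blind forecast that the transition state would be central does not hold: the saddle point is early.

What passes between the partners? Partner A has given up 0.09 e of charge at the transition state, and partner B has taken up 0.09 e of charge at the transition state.

Energies come next, with one convention: what follows is electronic energy at ωB97M-V/def2-TZVP on geometries from B3LYP-D3(BJ)/def2-SVP in the gas phase wherever nothing else is named, with each barrier counted from the complex of the two partners. Start with the frontier orbitals, where partner A has the HOMO of partner A at -6.5 eV at B3LYP-D3(BJ)/def2-SVP and the LUMO of partner A at -1.4 eV at B3LYP-D3(BJ)/def2-SVP. Partner B has the HOMO of partner B at -8.2 eV at B3LYP-D3(BJ)/def2-SVP and the LUMO of partner B at 0.1 eV at B3LYP-D3(BJ)/def2-SVP. That leaves a gap of 6.6 eV from the HOMO of partner A to the LUMO of partner B at B3LYP-D3(BJ)/def2-SVP, alongside a gap of 6.8 eV from the HOMO of partner B to the LUMO of partner A at B3LYP-D3(BJ)/def2-SVP.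

What does it cost to bend the partners into shape? The electronic distortion energy of partner B at B3LYP-D3(BJ)/def2-SVP in the gas phase, 17.0 kcal/mol, is smaller than that of partner A, 19.2 kcal/mol. Against this distortion stands an electronic interaction energy of -16.4 kcal/mol between the two distorted partners at the transition state at B3LYP-D3(BJ)/def2-SVP in the gas phase.

Over the whole path, you get a reaction energy in electronic energy between the minima at the two ends of the path at ωB97M-V/def2-TZVP//B3LYP-D3(BJ)/def2-SVP in the gas phase that comes to -27.2 kcal/mol.

How high is the climb? One figure to note is a barrier in electronic energy above the separated molecules at B3LYP-D3(BJ)/def2-SVP in the gas phase that comes to 19.7 kcal/mol. The figure this case has been heading for is a barrier in electronic energy above the complex of the two partners at ωB97M-V/def2-TZVP//B3LYP-D3(BJ)/def2-SVP in the gas phase that comes to 33.5 kcal/mol.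

The blind forecast of 24.0 kcal/mol for the barrier in electronic energy above the complex of the two partners at ωB97M-V/def2-TZVP//B3LYP-D3(BJ)/def2-SVP in the gas phase was 9.5 kcal/mol too low.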